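Let us put on the board what the forecaster could see, and what not. It had the two drawn structures, the list of bonds that change, the method and the medium. It had no energy, no length and no bond order from any calculation.

The reactant is `C[C:6](C)([OH:4])/[C:1](N)=[CH:8]/N` and the product is `C[C:6](C)=[C:1](N)[CH:8](N)[OH:4]`. The hydroxyl oxygen O4 sits on C6, the carbon with two methyl groups. C6 is joined to C1, which bears an amino group, and C1 is doubly bonded to C8, which bears the other amino group. In the step C6-O4 breaks and C8-O4 forms. As drawn, C1-C8 drops to a single bond and C6-C1 rises to a double bond. The reacting atoms O4, C6, C1 and C8 make a ring of four atoms at the transition state.

Now the reasoning from the structures alone. The forecaster reasoned that a shift of oxygen through so small a ring would be costly in itself. It expected the two amino groups to ease the departure of O4 from C6, with the positive charge that would develop spread over the three carbons. The forecaster pictured a hydroxide-like oxygen spanning an amino-stabilised allyl cation. It thought that the lack of any surrounding medium would keep the cost of such charge separation up, and that the donors would still bring the barrier below that of an unassisted shift. The forecaster judged the two sides to be alike in energy, so it expected a central transition state. For the geometry, it expected two stretched carbon-oxygen contacts of almost equal length, and it thought that the contact at C6 would be the slightly shorter one because C6 would let go of oxygen a little after C8 began to take it.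

We turn to the optimised saddle point, starting with the geometry. At the outset we have C6-O4 measuring 1.44 Å at the reactant end of the path. For the oxygen's old partner, the calculation finds C6-O4 measuring 2.29 Å at the transition state. The forecast of 2.05 Å for C6-O4 came out 0.24 Å too short. On the other side of the ring the structure has C8-O4 measuring 2.33 Å. For this contact, the forecast of 2.12 Å for C8-O4 came out 0.21 Å too short.

Next we ask how much bonding is left at these distances. A word on definitions: by bond order is meant the Wiberg bond order in the IAO basis, by charge the IAO charge, at B3LYP-D3(BJ)/def2-SVP. The saddle point shows a C6-O4 bond order of 0.25 at the transition state and a C8-O4 bond order of 0.25. In the carbon chain we read a C1-C8 bond order of 1.26 and a C6-C1 bond order of 1.48. Counted as progress, C6-O4 has covered 73% of the way to its product bond order, and C8-O4 has covered 26% of the way to its product bond order. By this measure breaking runs ahead of forming, so the guess that C6 would let go of oxygen a little after C8 began to take it does not hold. Averaged, the two forming and breaking bonds have made 49% of their change in bond order on average. On where the saddle point lies along the path, the blind forecast that the transition state would be central holds: the transition state is central.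

The oxygen's charge belongs on the board too. We start from O4 with a charge of -0.55 e at the reactant end of the path and arrive at O4 with a charge of -0.86 e at the transition state.

What remains is the height of the climb. The convention comes once: what follows is electronic energy at ωB97M-V/def2-TZVP on geometries from B3LYP-D3(BJ)/def2-SVP in the gas phase wherever nothing else is named, with each barrier counted from the minimum at the reactant end of the path. The two ends of the path are linked by a reaction energy in electronic energy between the minima at the two ends of the path at ωB97M-V/def2-TZVP//B3LYP-D3(BJ)/def2-SVP in the gas phase that comes to -0.3 kcal/mol. Between them stands a barrier of 54.6 kcal/mol in electronic energy above the minimum at the reactant end of the path at ωB97M-V/def2-TZVP//B3LYP-D3(BJ)/def2-SVP in the gas phase. The blind forecast of 36.0 kcal/mol for the barrier in electronic energy above the minimum at the reactant end of the path at ωB97M-V/def2-TZVP//B3LYP-D3(BJ)/def2-SVP in the gas phase came out 18.6 kcal/mol too low.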